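The heavy atoms of the bonds to be made and broken carry their labels in `C[CH2:9]CC(O)(O)[C:7](N)=[O:8]>>C[CH:9]1CC(O)(O)[C:7]1(N)[OH:8]`: C9-C7 and O8-H9 form, C9-H9 breaks, and C7-O8 drops to a single bond. A class means here the same pattern of bonds that form, break or change their order, between the same elements; its members are steps of two public data sets, computed anew.

The reactant is an open chain of five carbon atoms, with a primary amide at one end and a methyl group at the other. C7 is the amide carbon: it carries the amino group, the doubly bonded O8 and one chain neighbour, a carbon that bears two hydroxyl groups. That diol carbon is joined on its other side to a methylene group, and this methylene group is joined to C9. C9 is itself a methylene carbon, bearing the terminal methyl group, H9 and a second hydrogen. Along the chain, two carbon atoms stand between C9 and C7. Both species are neutral as drawn, and the step takes one molecule to one molecule, with no other species on either side. The amino group, the two hydroxyl groups and the methyl group keep their bonds on both sides of the equation. At the saddle point the reacting atoms C9, H9, O8 and C7 form a ring of four atoms.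

The product is a four-membered carbocycle: the new C9-C7 bond closes a ring of four carbon atoms, made up of C9, the methylene carbon, the diol carbon and C7. C7 now bears the amino group and a hydroxyl group made of O8 and the former H9, while C9 bears the methyl group and one hydrogen.

Barriers from the minimum at the reactant end of the path, in electronic energy, in the gas phase, on geometries optimised at B3LYP-D3(BJ)/def2-SVP. This step's barrier is 87.6 kcal/mol at B3LYP/def2-SVP and 86.7 kcal/mol at B3LYP-D3(BJ)/def2-SVP: it moves by -0.9 kcal/mol. For that change the class's median is -0.5 kcal/mol over 95 steps computed alike; eight of ten lie between -1.4 kcal/mol and 0.0 kcal/mol; this step lies inside that span. Between B3LYP/def2-SVP and B3LYP-D3(BJ)/def2-SVP the class's median move is small, -0.5 kcal/mol: on a next step of this class computed alike it is the allowance that counts: 0.9 kcal/mol around the barrier at B3LYP/def2-SVP with the median added, as in eight of ten or more of these steps. This step's own sum, 87.1 kcal/mol, misses its barrier at B3LYP-D3(BJ)/def2-SVP by 0.4 kcal/mol: within the allowance; taken as it is, the barrier at B3LYP/def2-SVP misses that at B3LYP-D3(BJ)/def2-SVP by 0.9 kcal/mol; this step is itself among the 95 steps counted.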